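`Clc1cccc(-[n:7]2[n:9][n:1][c:4](-c3ccccc3)[n:2]2)c1`

What happens to C4-N1, N7-N9, C4-N2 and N9-N1 in `Clc1cccc(-[n:7]2[n:9][n:1][c:4](-c3ccccc3)[n:2]2)c1>>Clc1cccc([N-:7][N+:2]#[C:4]c2ccccc2)c1.[N:9]#[N:1]`, and how high is the barrier?

As drawn, from left to right, this step is a loss of dinitrogen from a 2,5-disubstituted tetrazole to a nitrile imine.

Two bonds have to break, C4-N1 and N7-N9, and both of them belong to the ring. Take the reactant, `Clc1cccc(-[n:7]2[n:9][n:1][c:4](-c3ccccc3)[n:2]2)c1`, and walk around that ring: N7, N9, N1, C4, N2 and back to N7. It has five members, four nitrogens and one carbon. N9 and N1 are neighbours in it, with N9 joined to N7 on one side and N1 joined to C4 on the other. Neither of these two nitrogens bears a substituent, and neither does N2. The two substituents stand on the other ring atoms. C4 carries an unsubstituted phenyl ring, and N7 carries a phenyl ring with a chlorine meta to N7.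

Now cut C4-N1 and N7-N9. N9 and N1 come away as one small molecule, dinitrogen, and they take no substituent with them. The three remaining ring atoms stay in one open chain, with N2 in the middle, joined to both N7 and C4. No bond forms between atoms that were apart in the reactant, and both phenyl rings keep their places.

What is new lies in the bond orders and formal charges. As drawn, C4-N2 is a triple bond in the chain and N9-N1 is the triple bond of dinitrogen, while N2 bears a formal positive charge and N7 a formal negative charge.

Gas phase, electronic energies, barriers from the reactant at its lowest located minimum; the geometries come from B3LYP-D3(BJ)/def2-SVP.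

This step's barrier is 37.7 kcal/mol at B3LYP-D3(BJ)/def2-SVP and 46.1 kcal/mol at ωB97M-V/def2-TZVP: it moves by +8.4 kcal/mol.

For that change the class's median is +7.9 kcal/mol over 125 steps computed alike; eight of ten lie between +6.8 kcal/mol and +9.0 kcal/mol; this step lies inside that span.

Add the class's median to a barrier at B3LYP-D3(BJ)/def2-SVP: in eight of ten or more of these steps the sum lay within 1.1 kcal/mol of the barrier at ωB97M-V/def2-TZVP; on a next step of the class allow for as much.

Held against this step: the sum, 45.6 kcal/mol, lies 0.5 kcal/mol from the barrier at ωB97M-V/def2-TZVP, 46.1 kcal/mol: inside the allowance.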